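What does `C[C:3]1=[C:1](F)[C@H:7]2CC[C@@H:4]1[C:9]2=[O:2]>>C[C:3]1=[CH:4]CC[CH:7]=[C:1]1F.[C-:9]#[O+:2]` do to the bonds, and how high is the barrier for it?

Start with the bonds that have to be made and broken. Two bonds break, C7-C9 and C4-C9, and no bond forms between atoms that were apart in the reactant. Everything else is a change of bond order between atoms that stay bonded. C7-C1 rises to a double bond. C3-C4 rises to a double bond. C1-C3, the double bond of the reactant, drops to a single bond. C9-O2 rises from the double bond of the ketone to the triple bond of carbon monoxide.

Now find those atoms in the reactant. Read the drawing as a six-membered ring of C1, C3, C4, C7 and two methylene carbons. C9 is a one-atom bridge across that ring, bonded to C4 and C7, and it carries O2 as a carbonyl group. The bridge also closes two five-membered rings, one through C1 and C3 and one through the two methylene carbons. C1 bears the fluorine and C3 bears the methyl group. C4 and C7 are the bridgeheads, each with one hydrogen, and each is joined to one end of the alkene: C7 to C1, C4 to C3.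

Then turn to the products. Take C9 and O2 out of the drawing, and the six-membered ring remains with all its atoms. Its double bonds stand at C7-C1 and C3-C4, joined through C1-C3, which makes it a ring diene with the fluorine on C1 and the methyl group on C3. The methylene carbons and the hydrogens on C4 and C7 keep their places. C9 departs with O2 as carbon monoxide, drawn with a negative formal charge on C9 and a positive one on O2. One molecule gives two.

The drawings stop there, and the height of the barrier takes a calculation.

Energies are electronic, at B3LYP-D3(BJ)/def2-SVP; the barrier is counted from the minimum at the reactant end of the path; each number in a solvent rests on single points at the gas-phase geometries and is set against the gas phase; 0.5 kcal/mol or less counts as about the same. For this fragmentation the calculation gives a barrier of 34.0 kcal/mol in the gas phase. Acetonitrile raises the barrier by 1.6 kcal/mol in the conductor-like model and raises it by 2.5 kcal/mol in SMD. Toluene raises the barrier by 0.9 kcal/mol in the conductor-like model and raises it by 1.8 kcal/mol in SMD. Acetonitrile leaves the barrier 0.7 kcal/mol above where toluene leaves it, both in the conductor-like model. By charge is meant the IAO charge. The labelled atoms are the alkene carbons C1 and C3, the bridgeheads C4 and C7, the carbonyl carbon C9 and its oxygen O2, and the bonds that change at them are C7-C9, C4-C9, C7-C1, C3-C4, C1-C3 and C9-O2. At the transition state the labelled atoms bear 0.39 e less charge, signs aside, than at the reactant end of the path. In every 100 steps computed alike whose labelled atoms bear over 0.10 e less charge, signs aside, at the transition state, acetonitrile in the conductor-like model lowers the barrier in 31, raises it in 33 and leaves it about the same in 36: this step belongs to the 33 with the higher barrier; in SMD acetonitrile raises this step's barrier.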